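Along what path does the reaction `[CH-:8]=[NH2+:6].CC(C[CH:4]=O)N(C)C>>CC(C[C:4](=O)[CH2:8][NH2:6])N(C)C` run, and how high is its barrier?

Two bonds have to form, C8-H4 and C8-C4, and one has to break, C4-H4. C8-N6 is drawn double in `[CH-:8]=[NH2+:6]` and single in `CC(C[C:4](=O)[CH2:8][NH2:6])N(C)C`, so it drops to a single bond. In `[CH-:8]=[NH2+:6]`, C8 bears one hydrogen and a formal negative charge, while N6 bears two hydrogens and a formal positive charge. In `CC(C[CH:4]=O)N(C)C`, the carbonyl carbon C4 bears H4 and is joined to a methylene carbon. The next carbon along the chain bears a methyl group and the dimethylamino group, and neither group takes part in any of the changing bonds.

Reading the two sides against each other, H4 leaves C4 for C8, and C8 becomes bonded to C4 as well. So the aldehyde becomes a ketone, and its new methylene carbon C8 carries the amino group, with both formal charges gone. At the transition state, C8, C4 and H4 form a ring of three atoms, with C8-N6 outside it.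

What stays open can be put as four questions. How high is the transition state? Where on the path does it lie? Do the bonds change together or one after the other? Which of the changing bonds have come further at the transition state?

What follows is electronic energy at B3LYP-D3(BJ)/def2-SVP in the gas phase wherever nothing else is named, with each barrier counted from the complex of the two partners. For the bonds, charges are IAO charges and bond orders are Wiberg bond orders in the IAO basis.

The place to begin is the triangle of C8, C4 and H4, where three distances and three bond orders show how the atoms stand. 1% into the stretch of the path in which the bonds change, the electronic energy at B3LYP-D3(BJ)/def2-SVP in the gas phase stands at 4.9 kcal/mol above the complex of the two partners; C8-H4 is 2.03 Å long (bond order 0.06), C8-C4 is 2.85 Å long (0.04), C4-H4 is 1.13 Å long (0.85).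

The next thing to look at is the top of the path. The climb to the transition state comes out as a barrier of 17.4 kcal/mol in electronic energy above the complex of the two partners at B3LYP-D3(BJ)/def2-SVP in the gas phase. Beside it stands a barrier of 23.8 kcal/mol in electronic energy above the complex of the two partners at ωB97M-V/def2-TZVP//B3LYP-D3(BJ)/def2-SVP in the gas phase. As for its place, the transition state lies at 52% of the stretch of the path in which the bonds change, and judged by how far the bond changes have come, the transition state is central.

Now the sequence of the changes. Along the path the bonds change in one stage. Each bond also has its own mark on the stretch. C8-H4 reaches half of its change at 48% of the stretch of the path in which the bonds change, C4-H4 reaches half of its change at 48% of that stretch, and C8-C4 reaches half of its change at 59% of that stretch.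

That leaves the state of the bonds at the top of the path. C8-H4 is further along than C8-C4 at the transition state, and at the transition state, C8-C4 is less advanced than C4-H4.

The final point to look at lies on the far side of the transition state, and the same three distances and bond orders are the ones to read there. 98% into the stretch of the path in which the bonds change, the electronic energy at B3LYP-D3(BJ)/def2-SVP in the gas phase stands at 31.8 kcal/mol below the complex of the two partners; C8-H4 is 1.09 Å long (bond order 0.96), C8-C4 is 1.94 Å long (0.76), C4-H4 is 2.49 Å long (0.00). The point at 98% of that stretch is not the path's end: its energy stands 24.8 kcal/mol above the minimum at the product end of the path. The calculation gives a reaction energy in electronic energy between the minima at the two ends of the path at B3LYP-D3(BJ)/def2-SVP in the gas phase that comes to -56.6 kcal/mol.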